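`CO[B:1](OC)[C@H:8]1[CH:5]=[CH:6][CH:7]=[C:9]1Cl>>CO[B:1](OC)[C@@H:5]1[CH:8]=[C:9](Cl)[CH:7]=[CH:6]1`

`CO[B:1](OC)[C@H:8]1[CH:5]=[CH:6][CH:7]=[C:9]1c1ccncc1>>CO[B:1](OC)[C@@H:5]1[CH:8]=[C:9](c2ccncc2)[CH:7]=[CH:6]1`

The pair shown is made of two reactions of a single class: from left to right as drawn, a [1,5]-sigmatropic shift of a boryl group around a cyclopentadiene ring each time.

The chloro member and the 4-pyridyl member share one skeleton: a five-membered carbon ring carrying a boron atom with two methoxy groups. On the left-hand side of each member, that boron atom, B1, is bound to C8, the one saturated carbon of the ring. On the right-hand side stands an isomer of the same molecule, with C5 as the saturated ring carbon and B1 bound there. For both members, the right-hand side has a new bond B1-C5, and B1-C8 is lost. Around the ring, C8-C9 rises to a double bond and C6-C7 rises to a double bond, while C5-C6 drops to a single bond and C7-C9 drops to a single bond. The one group that is changed is the one on C9: a chlorine atom in the chloro member, a 4-pyridyl ring in the 4-pyridyl member. C9 is an end of two of those ring bonds, so on both sides the group stands on an atom whose ring bonds change. On the left-hand side, C9 is bonded to C8, which puts the group next to the carbon that carries B1. On the right-hand side, C8 lies between C9 and C5, which puts one ring atom between the group's carbon and the carbon that carries B1.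

A difference of 1.0 kcal/mol or less is too close to call; above that, the lower reaction energy is the more negative or less positive one; what is compared throughout is the electronic reaction energy in the gas phase; the four numbers rest on the structures optimised at B3LYP-D3(BJ)/def2-SVP; a reaction energy is, for both members, the difference between the reactant and the product, each at its lowest located minimum, left-hand side subtracted from right-hand side.

For the reaction energy at B3LYP-D3(BJ)/def2-SVP the calculation returns -0.4 kcal/mol for the chloro member and 3.6 kcal/mol for the 4-pyridyl member; the two differ by 4.0 kcal/mol, with the chloro member the lower.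

The chloro member's reaction energy at ωB97M-V/def2-TZVP amounts to -1.2 kcal/mol, the 4-pyridyl member's to 2.4 kcal/mol; the difference comes to 3.6 kcal/mol, and the lower value belongs to the chloro member.

The difference, the 4-pyridyl member's reaction energy less the chloro member's, is itself a reaction energy: that of a formal exchange, the 4-pyridyl member's reaction run forwards and the chloro member's run backwards.

As the level changes, the chloro member's reaction energy shifts by -0.8 kcal/mol, the 4-pyridyl member's by -1.2 kcal/mol; the difference reads +4.0 kcal/mol at B3LYP-D3(BJ)/def2-SVP and +3.6 kcal/mol at ωB97M-V/def2-TZVP and so changes by 0.4 kcal/mol.

From 53 reactions of this class 71 pairs were formed and counted: a pair's difference changes by a median of 0.6 kcal/mol, against 0.9 kcal/mol for a reaction energy alone, both as sizes; in eight pairs out of ten the change is 1.0 kcal/mol or less; 49 pairs can be ranked at B3LYP-D3(BJ)/def2-SVP, and at ωB97M-V/def2-TZVP the ranking is unchanged in 31, reversed in none and lost, as too close, in 18; this pair is part of that count.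

If the pair is a new one of this class, the difference at B3LYP-D3(BJ)/def2-SVP is kept as the estimate at ωB97M-V/def2-TZVP, with 1.0 kcal/mol either way covering eight cases out of ten; the lower member stays the lower in 31 of 49 pairs that can be ranked; the 0.6 kcal/mol of a difference compares with 0.9 kcal/mol for a reaction energy on its own: larger, though not double; the 1.0 kcal/mol reflects how the differences scatter, not how accurate either level is.

For this pair the rule is off by 0.4 kcal/mol, a miss within the 1.0 kcal/mol that covers eight pairs in ten; the chloro member stays the lower member, at B3LYP-D3(BJ)/def2-SVP and at ωB97M-V/def2-TZVP.

How often such an estimate holds was counted on some computed cases of the class; for further cases it may hold less often.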